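Two bonds have to break in `COC(=O)[C:2]1=[C:6](c2ccoc2)[C@@H:1]2O[C@H:5]1[CH:8]=[CH:3]2>>COC(=O)[C:2]#[C:6]c1ccoc1.o1[cH:1][cH:3][cH:8][cH:5]1`: C1-C6 and C5-C2 break, and no bond forms between atoms that start out apart. Read from right to left, the scheme is furan adding across an alkyne, so this step is a retro-Diels-Alder reaction. The starting material, `COC(=O)[C:2]1=[C:6](c2ccoc2)[C@H:1]2[CH:3]=[CH:8][C@@H:5]1O2`, is a bicycle. C1 and C5 are its two bridgehead carbons, each with one hydrogen, and three bridges run between them. One is the ring oxygen alone. One is the pair C3 and C8, joined by a double bond and carrying one hydrogen each. The third is the pair C6 and C2, also joined by a double bond, with the furan ring on C6 and the ester group on C2. As drawn, the six carbons make a six-membered ring, and the oxygen closes two five-membered rings across it.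

Now the bookkeeping. Each bridgehead carbon gives up one carbon neighbour: C1 parts from C6, and C5 parts from C2. C2-C6 rises to a triple bond. That pair leaves as the alkyne `COC(=O)[C:2]#[C:6]c1ccoc1`, still with the ester group on C2 and the furan ring on C6. On the other side, C1-C3 and C8-C5 rise to double bonds, and C3-C8 drops to a single bond. The oxygen stays bonded to C1 and C5, and those four carbons with the oxygen make the five-membered ring of furan, `c1ccoc1`. No hydrogen moves, and the ester group keeps all its bonds. One molecule goes in and two come out. What does it cost to pull the bicycle apart?

Each number in a solvent rests on single points at the gas-phase geometries, in electronic energy at B3LYP-D3(BJ)/def2-SVP, and is set against the gas phase; the barrier is counted from the minimum at the reactant end of the path; up to 0.5 kcal/mol counts as about the same. The calculation finds a barrier of 38.4 kcal/mol in the gas phase for this cleavage. Acetonitrile lowers the barrier by 0.2 kcal/mol in the conductor-like model and raises it by 0.3 kcal/mol in SMD: both count as about the same as in the gas phase. Toluene lowers the barrier by 0.1 kcal/mol in the conductor-like model and raises it by 0.4 kcal/mol in SMD: both count as about the same as in the gas phase. Between the two solvents in the conductor-like model the barrier differs by 0.1 kcal/mol, which counts as about the same. The charges are IAO charges. The labelled atoms are the bridgehead carbons C1 and C5 and the double-bond carbons C3, C8, C2 and C6, and at them C1-C6 and C5-C2 break, C1-C3 and C8-C5 rise to double bonds, C3-C8 drops to a single bond and C2-C6 rises to a triple bond. Signs aside, the labelled atoms bear about as much charge at the transition state as at the reactant end of the path. Of every 100 steps computed alike whose labelled atoms bear about as much charge, signs aside, at the transition state, acetonitrile in the conductor-like model lowers the barrier in 47, leaves it about the same in 35 and raises it in 18: this step is one of the 35 with about the same barrier; in SMD acetonitrile leaves this step's barrier about the same.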